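Begin with the groups around the reacting atoms, and keep the drawing in front of you: `COC(=O)[C:4](C#N)=[N+:9]=[N-:3].C[C:2]#[C:5]C=O>>COC(=O)[C@@:4]1(C#N)[N:9]=[N:3][C:2](C)=[C:5]1C=O`. As drawn, from left to right, this step is a 1,3-dipolar cycloaddition of a diazo compound to an alkyne.

What do you see on the diazo compound? Its carbon, C4, carries a methyl ester group and a cyano group, and it has no hydrogen. C4 is double-bonded to N9, and N9 is double-bonded to the terminal nitrogen, N3. N9 bears the formal positive charge and N3 the formal negative charge. Now the alkyne. Its triple bond joins C2 and C5. C2 carries a methyl group, and C5 carries a formyl group.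

Which atoms become partners? Read the labels across the arrow. C4 ends up bonded to C5, the alkyne carbon with the formyl group, and N3 ends up bonded to C2, the alkyne carbon with the methyl group. So two bonds form: C4-C5 and N3-C2. And what becomes of the bonds already there? C4-N9 drops to a single bond, and C5-C2 drops from a triple to a double bond. At the saddle point, the five reacting atoms C4, N9, N3, C2 and C5 form a ring.

The product holds a new ring of five atoms. What is new at each reacting atom? C4 now has four single bonds, to N9, C5 and its two groups, and it is drawn as a stereocentre. N9 and N3 carry no formal charge, and N3 is now bonded to C2. C2 and C5 are the two carbons of the ring's carbon-carbon double bond, still bearing the methyl and formyl groups.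

Geometries from B3LYP-D3(BJ)/def2-SVP; on them electronic energies in the gas phase, barriers from the separated molecules. The barrier of this step: 23.5 kcal/mol at B3LYP/def2-SVP; 14.5 kcal/mol at B3LYP-D3(BJ)/def2-SVP; the move, -9.0 kcal/mol. In its class, 226 steps computed alike, the same change comes to -7.9 kcal/mol in the median and to between -9.7 kcal/mol and -6.2 kcal/mol in eight of ten: this step lies inside that span. The barrier at B3LYP/def2-SVP with the class's median added came within 1.8 kcal/mol of the barrier at B3LYP-D3(BJ)/def2-SVP in eight of ten or more of these steps: allow for as much on a next step of the class. For this step the sum is 15.6 kcal/mol and the barrier at B3LYP-D3(BJ)/def2-SVP 14.5 kcal/mol: 1.1 kcal/mol apart, within the allowance.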